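Start with the drawing. The partner `Fc1ccc([C:8]#[N+:7][S-:1])cc1` is a chain of three atoms: C8 carries the fluorophenyl ring, N7 sits in the middle with a formal plus charge, and S1 stands at the end with a formal minus charge and nothing else on it. The alkyne `[CH:2]#[C:4]C(C)(C)C` has two unlike ends: C4 carries the tert-butyl group and C2 carries one hydrogen.

Each end of the chain has to bond to one end of the triple bond, and there are two ways to pair them. On the substituted carbon at carbon path, C8-C4 and S1-C2 form, giving `CC(C)(C)[c:4]1[cH:2][s:1][n:7][c:8]1-c1ccc(F)cc1`. On the substituted carbon at sulfur path, C8-C2 and S1-C4 form, giving `CC(C)(C)c1cc(-c2ccc(F)cc2)ns1`. Both products are drawn with a five-membered ring of sulfur, nitrogen and three carbons. Keep the labelled versions handy: `Fc1ccc([C:8]#[N+:7][S-:1])cc1.CC(C)(C)[C:4]#[CH:2]>>CC(C)(C)[c:4]1[c:8](-c2ccc(F)cc2)[n:7][s:1][cH:2]1` and `Fc1ccc([C:8]#[N+:7][S-:1])cc1.CC(C)(C)[C:4]#[CH:2]>>CC(C)(C)[c:4]1[s:1][n:7][c:8](-c2ccc(F)cc2)[cH:2]1`. The atoms are the same in both; only the pairing differs.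

From these structures alone the forecaster reasoned that C4 and its tert-butyl group would push against the aryl ring on C8 as the two came together. It reasoned that sulfur would tolerate a quaternary neighbour on C4 at small cost because it forms a long bond and carries no substituent. The hydrogen-bearing C2 should slip easily beside the aryl group on C8. The forecaster argued that the alkyl group on C4 would make the alkyne electron rich. It expected the main orbital interaction to run from the alkyne's filled pi orbital into an empty orbital concentrated at C8. It also thought that the alkyl group would raise the coefficient at the remote C2, and that the best match would be C8 to C2 and S1 to C4. The forecaster judged that the orbital argument and the argument from group size would reinforce each other. The forecaster expected that the path with the substituted carbon at sulfur would have the lower barrier. The forecaster thought that the meeting of tert-butyl group and aryl ring on the other path would supply the main part of the gap.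

What follows is electronic energy at ωB97M-V/def2-TZVP on geometries from B3LYP-D3(BJ)/def2-SVP in the gas phase wherever nothing else is named, with each barrier counted from the separated molecules. The blind forecast that the substituted carbon at sulfur path would have the lower barrier holds: the barrier in electronic energy above the separated molecules at ωB97M-V/def2-TZVP//B3LYP-D3(BJ)/def2-SVP in the gas phase on the substituted carbon at sulfur path, 11.3 kcal/mol, is lower than that on the substituted carbon at carbon path, 16.0 kcal/mol. On the size of the gap, the blind forecast of 2.5 kcal/mol for the gap by which the substituted carbon at sulfur path would lie below the other, both barriers taken in electronic energy above the separated molecules at ωB97M-V/def2-TZVP//B3LYP-D3(BJ)/def2-SVP in the gas phase, came out 2.2 kcal/mol too small.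

Now the two saddle points, one at a time. Bond orders are Wiberg bond orders in the IAO basis, at B3LYP-D3(BJ)/def2-SVP. Take the path that joins C8 to C4: the optimised saddle point has 2.46 Å for C8-C4 and 2.58 Å for S1-C2 at the transition state of the substituted carbon at carbon path. How far have these bonds come? C8-C4 stands at 18% of its change in bond order, and S1-C2 stands at 23% of its change in bond order. At the transition state of the substituted carbon at carbon path, S1-C2 and C8-C4 are about equally far along.

Next, the path that joins C8 to C2. Here the saddle point has 2.25 Å for C8-C2 and 2.92 Å for S1-C4 at the transition state of the substituted carbon at sulfur path. And the bond orders on this path? C8-C2 stands at 20% of its change in bond order, and S1-C4 stands at 16% of its change in bond order. As for where the saddle points sit along their paths, the transition state is early in both paths.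

Back to the energies. The barrier in electronic energy above the separated molecules at ωB97M-V/def2-TZVP//B3LYP-D3(BJ)/def2-SVP in the gas phase of the substituted carbon at carbon path lies 4.7 kcal/mol above that of the substituted carbon at sulfur path. The substituted carbon at sulfur path is favoured over the substituted carbon at carbon path, of the paths computed.

For the whole step from reactants to ring, the reaction energy in electronic energy between the separate, relaxed molecules of the two sides at ωB97M-V/def2-TZVP//B3LYP-D3(BJ)/def2-SVP in the gas phase on the substituted carbon at sulfur path, -86.7 kcal/mol, is lower than that on the substituted carbon at carbon path, -81.3 kcal/mol. One more pair of barriers to keep for later: the barrier in electronic energy above the separated molecules at B3LYP-D3(BJ)/def2-SVP in the gas phase on the substituted carbon at sulfur path, 6.4 kcal/mol, is lower than that on the substituted carbon at carbon path, 12.3 kcal/mol.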